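`Br[C:4]#[N+:5][O-:2].C/[CH:7]=[CH:9]/c1cc(F)cc(F)c1`

How do these two molecules become one ring, and where on the way does the barrier stand?

Let us begin with the bonds. Two new ones have to be made, C4-C7 and O2-C9. Here is the reaction with its labels: `Br[C:4]#[N+:5][O-:2].C/[CH:7]=[CH:9]/c1cc(F)cc(F)c1>>C[C@@H:7]1[C:4](Br)=[N:5][O:2][C@H:9]1c1cc(F)cc(F)c1`. As drawn, from left to right, this step is a 1,3-dipolar cycloaddition of a nitrile oxide to an alkene.

Read the left side atom by atom. In the partner that holds the bromine, C4 carries that bromine and is joined by a triple bond to N5, and N5 in turn carries O2. The formal charges are plus on N5 and minus on O2. In the other partner, C7 bears the methyl group and is joined by a double bond to C9, which bears the ring with its two fluorines.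

Now the right side. C4 keeps its bromine, C7 keeps its methyl group and C9 keeps its aromatic ring. C4 is now joined to C7, and O2 is joined to C9, so the atoms C4, N5, O2, C9 and C7 make up a five-membered ring. As drawn, no bond breaks outright. C7-C9 drops to a single bond, and C4-N5 is drawn as a double bond where the left side has a triple one. The formal charges are gone from the right side, and the drawing gives C7 and C9 each a defined stereochemistry.

With the structures read, we can follow the path. For the energies, unless the sentence names something else, read every energy as electronic energy at B3LYP-D3(BJ)/def2-SVP in the gas phase and every barrier as measured from the complex of the two partners. For the bonds, the bond orders are of Wiberg's kind, in the IAO basis.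

Keep your eye on C4-C7 and O2-C9: at 3% of the stretch of the path in which the bonds change, the electronic energy at B3LYP-D3(BJ)/def2-SVP in the gas phase is 8.6 kcal/mol above the complex of the two partners, with C4-C7 at 2.54 Å (bond order 0.07), O2-C9 at 2.67 Å (0.05).

Where does the transition state lie? 24% of the stretch of the path in which the bonds change lies before the transition state. Counted another way, the two forming bonds have made 22% of their change in bond order at the transition state, on average: by that measure (under 40% early, over 60% late) it is early; where it lies on the way, in per cent of the stretch, is another measure. The climb to the transition state comes out as a 12.0 kcal/mol barrier at B3LYP-D3(BJ)/def2-SVP in the gas phase, in electronic energy, above the complex of the two partners. Right beside it stands a 15.5 kcal/mol barrier at ωB97M-V/def2-TZVP//B3LYP-D3(BJ)/def2-SVP in the gas phase, in electronic energy, above the complex of the two partners.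

Now the two new bonds. Do C4-C7 and O2-C9 change together or one after the other? Along the path O2-C9 lags behind C4-C7. Along the path the bonds change in one stage. Put as marks on the path, C4-C7 has made half of its change by 37% of the stretch of the path in which the bonds change, and O2-C9 has made half of its change by 58% of that stretch.

Look once more at C4-C7 and O2-C9: at 74% of the stretch of the path in which the bonds change, the electronic energy at B3LYP-D3(BJ)/def2-SVP in the gas phase is 16.4 kcal/mol below the complex of the two partners, with C4-C7 at 1.58 Å (bond order 0.92), O2-C9 at 1.98 Å (0.60). The path goes on beyond the point at 74% of that stretch: the energy there is still 24.1 kcal/mol above the minimum at the product end of the path. For the step as a whole, the calculation gives a -40.5 kcal/mol reaction energy at B3LYP-D3(BJ)/def2-SVP in the gas phase, in electronic energy, between the minima at the two ends of the path. For steps of this kind the more reliable ωB97M-V/def2-TZVP puts the reaction energy about 10 kcal/mol lower than B3LYP-D3(BJ)/def2-SVP does, which would make it about -50 kcal/mol for this step.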